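As drawn, the diene `[CH:4]1=[CH:9]C2([CH:7]=[CH:2]1)CC2` holds its reacting carbons C9, C4, C2 and C7 in one carbocycle, which is closed by the spiro centre of a cyclopropane. The alkene partner `C/[CH:5]=[CH:8]/C=O` carries a methyl group on C5 and an aldehyde group on C8. In the product `C[C@@H:5]1[C@@H:8](C=O)[C@H:7]2[CH:2]=[CH:4][C@@H:9]1C21CC1` the new bonds C9-C5 and C7-C8 close a ring of six reacting atoms. C4-C2 rises to a double bond, while C9-C4, C2-C7 and C5-C8 each drop to a single bond. The transition state treated is the endo one, with the enal s-cis.

From the structures alone, the forecaster reasoned that the aldehyde conjugated with the reacting alkene should ease the addition. It reasoned that a cyclic diene already held in the required shape should keep the climb small. The methyl group on C5 was expected to work against this, by donating weakly and by hampering the approach at C9-C5. For the reaction energy, the forecaster expected a large release from trading two pi bonds for two sigma bonds, and it thought that the bicyclic skeleton and the lost conjugation of the enal would take some of it back.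

A convention is needed at this point: energies are given in electronic energy at ωB97M-V/def2-TZVP//B3LYP-D3(BJ)/def2-SVP in the gas phase, unless something else is named, and a barrier is counted from the separated molecules. For the climb to the saddle point the calculation gives an 18.0 kcal/mol barrier in electronic energy above the separated molecules at ωB97M-V/def2-TZVP//B3LYP-D3(BJ)/def2-SVP in the gas phase. On the height, the blind forecast of 15.5 kcal/mol for the barrier in electronic energy above the separated molecules at ωB97M-V/def2-TZVP//B3LYP-D3(BJ)/def2-SVP in the gas phase came out 2.5 kcal/mol too low. The calculation gives a reaction energy of -22.4 kcal/mol in electronic energy between the separate, relaxed molecules of the two sides at ωB97M-V/def2-TZVP//B3LYP-D3(BJ)/def2-SVP in the gas phase. On this quantity, the blind forecast of -28.0 kcal/mol for the reaction energy in electronic energy between the separate, relaxed molecules of the two sides at ωB97M-V/def2-TZVP//B3LYP-D3(BJ)/def2-SVP in the gas phase came out 5.6 kcal/mol too low.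

The starting point of the count is the next matter. With the other zero the calculation gives a 21.1 kcal/mol barrier in electronic energy above the complex of the two partners at ωB97M-V/def2-TZVP//B3LYP-D3(BJ)/def2-SVP in the gas phase. At the level of the geometry itself, counted from the complex of the two partners the barrier in electronic energy at B3LYP-D3(BJ)/def2-SVP in the gas phase is 5.1 kcal/mol higher than counted from the separated molecules. Keep basis-set superposition in mind: with a double-zeta basis, partners that sit close use each other's basis functions, so the complex and the saddle point both come out a few kcal/mol too low relative to the separated molecules.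

The level of theory remains, on one fixed geometry. According to the calculations, the same saddle point gives a barrier in electronic energy above the separated molecules in the gas phase of 12.2 kcal/mol at B3LYP-D3(BJ)/def2-SVP, 15.0 kcal/mol at M06-2X/def2-SVP, 18.3 kcal/mol at M06-2X/def2-TZVP and 18.0 kcal/mol at ωB97M-V/def2-TZVP. Against the geometry's own level, going from B3LYP-D3(BJ)/def2-SVP to M06-2X/def2-SVP//B3LYP-D3(BJ)/def2-SVP, in electronic energy in the gas phase, raises the barrier, counted from the separated molecules, by 2.8 kcal/mol. With the other basis, going from B3LYP-D3(BJ)/def2-SVP to M06-2X/def2-TZVP//B3LYP-D3(BJ)/def2-SVP, in electronic energy in the gas phase, raises the barrier, counted from the separated molecules, by 6.1 kcal/mol.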